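Study note, groups on the reacting atoms before anything else, straight from the drawing: `CC(C)C[C:8](=[O:1])[CH:7]=[C:4]=[O:6].FC(F)(F)[CH:10]=[O:3]>>CC(C)C[C:8]1=[CH:7][C:4](=[O:6])[O:3][C@H:10](C(F)(F)F)[O:1]1`. On the left partner, `CC(C)C[C:8](=[O:1])[CH:7]=[C:4]=[O:6]`, C8 carries an isobutyl group and a double bond to O1, and it is joined to C7, a carbon with one hydrogen. C7 is double-bonded to C4, and C4 is double-bonded to O6, so C7, C4 and O6 make up a ketene end with a ketone carbonyl right next to it. C4 carries no hydrogen and no further group. On the right partner, `[O:3]=[CH:10]C(F)(F)F`, C10 carries one hydrogen, a trifluoromethyl group and a double bond to O3.

Now the product, `CC(C)C[C:8]1=[CH:7][C:4](=[O:6])[O:3][C@H:10](C(F)(F)F)[O:1]1`. Walk round its ring: C8, C7, C4, O3, C10, O1 and back to C8, which makes six atoms, with O6 outside the ring as a carbonyl oxygen on C4. So O1, the ketone oxygen of one partner, has to end up on C10, the aldehyde carbon of the other, and O3 has to end up on C4, the ketene carbon. Two bonds form and none breaks: no atom leaves, and both partners stay whole in the product. The one carbon-carbon double bond of the ring as drawn lies between C8 and C7. How high is the barrier for this step?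

Each number in a solvent rests on single points at the gas-phase geometries, in electronic energy at B3LYP-D3(BJ)/def2-SVP, and is set against the gas phase; the barrier is counted from the complex of the two partners; up to 0.5 kcal/mol counts as about the same. For this step the calculation finds a barrier of 3.2 kcal/mol in the gas phase. C4 and C10 are the two carbons that take on a new oxygen. With the conductor-like model, acetonitrile raises the barrier by 0.9 kcal/mol; toluene raises it by 0.5 kcal/mol: the second counts as about the same as in the gas phase. The isobutyl group stays on C8 throughout, as drawn. With SMD, acetonitrile raises the barrier by 0.6 kcal/mol; toluene raises it by 0.2 kcal/mol: the second counts as about the same as in the gas phase. The conductor-like model and SMD lie within 0.5 kcal/mol of each other in the barrier, for each solvent. In the product C10 is bonded to both O1 and O3, and it is the stereocentre of the drawing. By charge is meant the IAO charge. The labelled atoms are the carbons C4, C7, C8 and C10 and the oxygens O1, O3 and O6 of the drawn reactants: O1-C10 and C4-O3 form, C8-C7 rises to a double bond, and O1-C8, C7-C4 and C10-O3 each drop to a single bond, while C4-O6 is drawn double on both sides. At the transition state the labelled atoms bear about as much charge, signs aside, as at the reactant end of the path. Take 100 steps computed alike whose labelled atoms bear about as much charge, signs aside, at the transition state: acetonitrile in the conductor-like model lowers the barrier in 46 of them, leaves it about the same in 36 and raises it in 18; this step is among the 18 with the higher barrier; in SMD acetonitrile raises this step's barrier.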